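The question is which molecules stand on the two sides of the step `CC[C:8](=[CH2:1])[CH2:2][S@+:9](C)[CH2-:4]>>CC[C:8]([CH2:1][CH2:4][S:9]C)=[CH2:2]`, and which bonds it makes and breaks. The step drawn here, read from left to right, is a [2,3]-sigmatropic rearrangement of an allylic sulfonium or ammonium ylide. C8 carries an ethyl group and is bonded to two methylene carbons, C1 and C2. On the reactant side, C1 is the terminal carbon of the double bond to C8, and C2 links C8 to the positively charged sulfur S9. S9 also bears a methyl group and the methylene carbon C4, which holds the negative charge, and these neighbouring opposite charges make the reactant a sulfonium ylide. The product is a neutral thioether, its sulfur S9 bonded to the methyl group and C4. On this side C1-C4 is a new bond and C2-S9 is lost. C8-C2 rises to a double bond, which leaves C2 as the terminal methylene, and C1-C8 drops to a single bond. Each reaction energy is taken between the reactant and the product, each at its lowest located minimum; the geometries come from B3LYP-D3(BJ)/def2-SVP and stay the same at both levels; all energies are electronic energies in the gas phase. From B3LYP-D3(BJ)/def2-SVP to B3LYP-D3(BJ)/def2-TZVP this step's reaction energy goes from -55.1 kcal/mol to -49.3 kcal/mol: the reaction energy shifts by +5.8 kcal/mol. In this class, with 43 steps counted, the median shift is +5.6 kcal/mol, with eight of ten between +1.6 kcal/mol and +6.2 kcal/mol; this step is among those counted and lies inside that span. With a further step of this class in hand, the reaction energy at B3LYP-D3(BJ)/def2-TZVP is estimated as the one at B3LYP-D3(BJ)/def2-SVP plus 5.6 kcal/mol, give or take 4.0 kcal/mol (how far that span reaches from its median); what the margin covers is the shift's spread among the counted steps, not the error of either level. For this step the rule yields -55.1 kcal/mol plus 5.6 kcal/mol, that is -49.5 kcal/mol; the calculation at B3LYP-D3(BJ)/def2-TZVP has -49.3 kcal/mol, a gap of 0.2 kcal/mol, inside the margin.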